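At first sight of the structures the forecaster thought of a concerted cycloreversion that would open the ring and release an enal and carbon dioxide. What do the drawings themselves allow us to say? The reactant `O=C[C@H:3]1[CH2:6][C:4](=O)[O:5]1` has a four-membered ring that carries a formyl group. The products are `[CH2:6]=[CH:3]C=O` and `O=[C:4]=[O:5]`. The formyl group stands on C3, and the ring runs through C3, C6, C4 and O5. Two bonds must break, C6-C4 and C3-O5. C6-C3 rises to a double bond, and O5-C4 rises to a double bond.

What should such a step cost? Breaking two sigma bonds in one motion should still demand enthalpy. The forecaster expected conjugation of the formyl group with the emerging double bond to lower the barrier somewhat. The four-membered ring was thought to lower it further. The forecaster judged that these savings would offset the cost only in part.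

How far should each bond stretch at the saddle point? The forecaster judged C3-O5 the weaker and more polarised bond and expected it to be clearly stretched, with C6-C4 less advanced. Both bonds should stand between intact and broken, and the forecaster concluded that the transition state would be central.

Each of these claims needs a number, and any energy needs a convention. Energies are given in free energy (low modes after Grimme, 1 M) at ωB97M-V/def2-TZVP//B3LYP-D3(BJ)/def2-SVP in the gas phase, unless something else is named, and a barrier is counted from the minimum at the reactant end of the path. Is there one saddle point to speak of? The calculation locates one with a single imaginary frequency of 863i cm-1, and the path runs in one stage. Does the step pay for itself overall? The two ends of the path are separated by a reaction energy in free energy (low modes after Grimme, 1 M) between the minima at the two ends of the path at ωB97M-V/def2-TZVP//B3LYP-D3(BJ)/def2-SVP in the gas phase that comes to -19.6 kcal/mol. And what stands between them? The computed path has a barrier in free energy (low modes after Grimme, 1 M) above the minimum at the reactant end of the path at ωB97M-V/def2-TZVP//B3LYP-D3(BJ)/def2-SVP in the gas phase that comes to 42.2 kcal/mol. The blind forecast of 37.0 kcal/mol for the barrier in free energy (low modes after Grimme, 1 M) above the minimum at the reactant end of the path at ωB97M-V/def2-TZVP//B3LYP-D3(BJ)/def2-SVP in the gas phase was 5.2 kcal/mol too low.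

Next, the geometry. Take the carbon-carbon bond of the ring, where the optimised structures have a C6-C4 distance of 1.53 Å at the reactant end of the path and a C6-C4 distance of 1.81 Å at the transition state. The forecast of 1.85 Å for C6-C4 was 0.04 Å too long, which counts as a hit. Then comes the other breaking bond, with a C3-O5 distance of 1.46 Å at the reactant end of the path and a C3-O5 distance of 2.11 Å at the transition state. The forecast of 2.05 Å for C3-O5 was 0.06 Å too short, which counts as a hit.

Distances alone leave the look of the transition state open, so a second measure is needed. By bond order is meant the Wiberg bond order in the IAO basis, by charge the IAO charge, at B3LYP-D3(BJ)/def2-SVP. For the two breaking bonds the saddle point has C6-C4 with a bond order of 0.53 at the transition state and C3-O5 with a bond order of 0.22. The two remaining bonds on the list stand at C6-C3 with a bond order of 1.30 and O5-C4 with a bond order of 1.45. How much of each change is that? C6-C4 has made 44% of its change in bond order, and C3-O5 has made 76% of its change in bond order. What of the motion across the saddle point itself? Of the stretching of the two breaking bonds in the imaginary mode, C6-C4 makes up 75%. Which bond has come further, and where does the pair stand? C3-O5 is further along than C6-C4 at the transition state, and on average the two breaking bonds stand at 60% of their change in bond order at the transition state. The blind forecast that the transition state would be central does not hold: the saddle point is late.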